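Read as drawn, the parent case is `C[N+:7](=[CH2:4])[CH2-:5].C[C:8]#[C:2]CC#N>>C[N:7]1[CH2:4][C:8](C)=[C:2](CC#N)[CH2:5]1`. In `C[N+:7](=[CH2:4])[CH2-:5]` the central nitrogen N7 carries a methyl group, and the two end carbons C4 and C5 carry only hydrogens. The partner `C[C:8]#[C:2]CC#N` has a methyl group on C8 and a cyanomethyl group on C2. The second member keeps that alkyne and takes `C/[N+:7]([CH2-:5])=[CH:4]\[C:9](C)=O` in place of the first molecule: one hydrogen on C4 has given way to an acetyl group, whose carbonyl carbon is C9. The varied group stands directly on an atom that gains a bond. Two bonds form in each member, C4-C8 and C5-C2.

The forecaster reasoned that the acetyl group would conjugate with C4 and spread the charge of the end carbons into the carbonyl oxygen. It argued that this would lower the filled frontier orbital of the first molecule and weaken its main interaction with the alkyne. The forecaster expected this stabilization to be paid back at the transition state. It expected the hydrogen member to have the lower barrier, and it guessed a definite gap between the two.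

The level is ωB97M-V/def2-TZVP//B3LYP-D3(BJ)/def2-SVP in the gas phase, the energies are given in electronic energy and a barrier is counted from the separated molecules, unless something else is named. The blind forecast that the hydrogen member would have the lower barrier holds: the barrier in electronic energy above the separated molecules at ωB97M-V/def2-TZVP//B3LYP-D3(BJ)/def2-SVP in the gas phase for the acetyl member, 4.8 kcal/mol, is higher than that for the hydrogen member, -1.1 kcal/mol. As to the size of the gap, the blind forecast of 6.0 kcal/mol for the gap by which the hydrogen member would lie below the other, both barriers taken in electronic energy above the separated molecules at ωB97M-V/def2-TZVP//B3LYP-D3(BJ)/def2-SVP in the gas phase, came out 0.1 kcal/mol too large, which counts as a hit. In the calculation, the barrier in electronic energy above the separated molecules at ωB97M-V/def2-TZVP//B3LYP-D3(BJ)/def2-SVP in the gas phase of the acetyl member lies 5.9 kcal/mol above that of the hydrogen member.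

Each transition state can now be taken bond by bond. By bond order is meant the Wiberg bond order in the IAO basis, by charge the IAO charge, at B3LYP-D3(BJ)/def2-SVP. The acetyl group stands on C4. The bond to ask about is then C4-C8. The two members are about the same in the share of its change in bond order that C4-C8 has made, the charge on C8 and the charge on C2, all at the transition state. The question then moves to C5-C2, at the end of the molecule that carries only hydrogens in both members. The share of its change in bond order that C5-C2 has made at the transition state of the acetyl member, 29%, is larger than that at the transition state of the hydrogen member, 18%. For the hydrogen member alone, C5-C2 and C4-C8 are about equally far along at the transition state of the hydrogen member. Along the path as a whole, the transition state is early in both members. At the end of the step stand the two ring products, `CC1=C(CC#N)CN(C)C1` and `CC(=O)[C@H]1C(C)=C(CC#N)CN1C`, and here the reaction energy in electronic energy between the separate, relaxed molecules of the two sides at ωB97M-V/def2-TZVP//B3LYP-D3(BJ)/def2-SVP in the gas phase for the acetyl member, -76.5 kcal/mol, is higher than that for the hydrogen member, -88.4 kcal/mol.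

The charges on the two end carbons complete the comparison at the transition state. On C4, the atom with the acetyl group, the charge on C4 at the transition state of the acetyl member, -0.18 e, is more positive than that at the transition state of the hydrogen member, -0.31 e. At C5, the charge on C5 at the transition state of the hydrogen member, -0.32 e, is more negative than that at the transition state of the acetyl member, -0.21 e. Does the charge on C5 at the transition state go along with the barrier here?

In this pair the lower barrier in electronic energy above the separated molecules at ωB97M-V/def2-TZVP//B3LYP-D3(BJ)/def2-SVP in the gas phase goes with the more negative charge on C5 at the transition state.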